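`C[N-:9][N+:8]#[C:4]c1ccc([N+](=O)[O-])cc1.C[C:5]#[C:2]C(F)F`

Two bonds have to be made, C4-C5 and N9-C2, and none is drawn as broken: `C[N-:9][N+:8]#[C:4]c1ccc([N+](=O)[O-])cc1.C[C:5]#[C:2]C(F)F>>C[n:9]1[n:8][c:4](-c2ccc([N+](=O)[O-])cc2)[c:5](C)[c:2]1C(F)F`. The step drawn here, read from left to right, is a 1,3-dipolar cycloaddition of a nitrile imine to an alkyne.

The nitrile imine is `C[N-:9][N+:8]#[C:4]c1ccc([N+](=O)[O-])cc1`, and three of its atoms react: N9, N8 and C4. N9 has a formal negative charge and carries a methyl group. N8 has a formal positive charge, is joined to N9 on one side, and is tied to C4 by a triple bond on the other. C4 carries a phenyl ring with a nitro group para to the point of attachment. The alkyne is `C[C:5]#[C:2]C(F)F`, with a triple bond between C5 and C2, and its two ends differ: C5 carries a methyl group, C2 a difluoromethyl group. The drawing fixes which end meets which: C4 of the nitrile imine is joined to the methyl-bearing C5, and N9 to the difluoromethyl-bearing C2.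

The product is `C[c:5]1[c:4](-c2ccc([N+](=O)[O-])cc2)[n:8][n:9](C)[c:2]1C(F)F`, with a new five-membered ring made of N9, N8, C4, C5 and C2 and with both formal charges gone. C4-N8 and C5-C2, each drawn triple in the reactants, are now ring bonds. N8 is the one ring atom that carries no substituent.

Geometries from B3LYP-D3(BJ)/def2-SVP; on them electronic energies in the gas phase, barriers from the complex of the two partners. This step's barrier reads 13.8 kcal/mol at B3LYP-D3(BJ)/def2-SVP and 13.2 kcal/mol at B3LYP-D3(BJ)/def2-TZVP, a move by -0.6 kcal/mol. In its class 121 steps are computed alike, median move +0.8 kcal/mol; the middle eight tenths reach from 0.0 kcal/mol to +1.2 kcal/mol: this step lies under the lower end of that span. The barrier at B3LYP-D3(BJ)/def2-TZVP of a next step computed alike is estimated by its barrier at B3LYP-D3(BJ)/def2-SVP with the class's median added, give or take 0.8 kcal/mol: no fewer than eight of ten counted steps lay within the allowance. Taken as it is, this step's barrier at B3LYP-D3(BJ)/def2-SVP misses the one at B3LYP-D3(BJ)/def2-TZVP by 0.6 kcal/mol; the median puts the sum at 14.6 kcal/mol, a distance of 1.4 kcal/mol: outside the allowance; on this step the median added makes the miss larger, not smaller. This step is one of the 121 steps counted.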